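`Cl[C:8]([CH:7]=[CH2:2])=[CH2:9].O=C/[CH:1]=[CH:6]/C(F)(F)F>>O=C[C@@H:1]1[CH2:2][CH:7]=[C:8](Cl)[CH2:9][C@H:6]1C(F)(F)F`

`Cl[C:8]([CH:7]=[CH2:2])=[CH2:9].CC/[CH:6]=[CH:1]/C=O>>CC[C@H:6]1[CH2:9][C:8](Cl)=[CH:7][CH2:2][C@@H:1]1C=O`

The pair shown is made of two reactions of a single class: from left to right as drawn, a Diels-Alder reaction each time.

One swap separates the two drawings: the trifluoromethyl member has a trifluoromethyl group on C6, and the ethyl member has an ethyl group there. The left-hand side of each holds two molecules. One is the chlorinated diene, the same in both members, with C2-C7 and C8-C9 drawn double, C7 joined to C8, and chlorine on C8. The other is an aldehyde with its formyl group on C1, C1-C6 drawn double, and the varied group on C6. The right-hand side of each holds one molecule, a six-membered carbon ring that runs C1, C2, C7, C8, C9, C6. New on the right are C2-C1 and C9-C6: two bonds form, and they close the ring. C2-C7 drops to a single bond, C8-C9 drops to a single bond, and C1-C6 drops to a single bond. C7-C8 rises to a double bond. Now the changed group: it sits directly on C6, an atom whose bonds change, on both sides of the arrow.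

The same structures, those optimised at B3LYP-D3(BJ)/def2-SVP, are used at both levels; right-hand side less left-hand side, taken between the separate, relaxed molecules of the two sides: that is either member's reaction energy; two reaction energies within 1.0 kcal/mol of each other are too close to call; otherwise the more negative one is named as the lower; the reaction energies compared are electronic ones, for the gas phase.

Taken at M06-2X/def2-TZVP, the reaction energy is -48.8 kcal/mol in the trifluoromethyl member's case and -41.4 kcal/mol in the ethyl member's, so that the trifluoromethyl member lies 7.4 kcal/mol lower.

The trifluoromethyl member has a reaction energy of -50.6 kcal/mol at ωB97M-V/def2-TZVP, the ethyl member one of -43.6 kcal/mol; the trifluoromethyl member's reaction energy is the lower of the two, by 7.0 kcal/mol.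

The difference, the ethyl member's reaction energy less the trifluoromethyl member's, is what a formal exchange would cost or give: the ethyl member's reaction forwards together with the trifluoromethyl member's backwards.

Between M06-2X/def2-TZVP and ωB97M-V/def2-TZVP the shifts in reaction energy are -1.8 kcal/mol for the trifluoromethyl member, -2.2 kcal/mol for the ethyl member; with its sign, the difference is +7.4 kcal/mol before and +7.0 kcal/mol after the change, 0.4 kcal/mol apart.

Within the class (3,579 counted pairs from 3,823 reactions), this change of level shifts a reaction energy by 2.6 kcal/mol and the difference within a pair by 0.2 kcal/mol, median sizes; in eight pairs out of ten the difference changes by at most 0.4 kcal/mol; for the 2,149 pairs that can be ranked at M06-2X/def2-TZVP, the ranking at ωB97M-V/def2-TZVP is the same in 2,058, reversed in none and too close to call in 91; this pair is part of that count.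

On a further pair from this class, take the difference as it stands at M06-2X/def2-TZVP and use that value at ωB97M-V/def2-TZVP: eight pairs out of ten stay within 0.4 kcal/mol; the lower member stays the lower in 2,058 of 2,149 pairs that can be ranked; the 0.2 kcal/mol of a difference compares with 2.6 kcal/mol for a reaction energy on its own: at least double; whether either level is right in itself, these counts do not say.

Held against that rule, this pair's difference changes by 0.4 kcal/mol, within the rule's 0.4 kcal/mol; and the trifluoromethyl member keeps the lower reaction energy from M06-2X/def2-TZVP to ωB97M-V/def2-TZVP.

How often such an estimate holds was counted on some computed cases of the class; for further cases it may hold less often.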